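`CO[C:3]([CH:6]=[CH2:2])=[CH2:9].C[N:8]=[O:7]`

Two bonds have to be made, C2-N8 and C9-O7; find them in the reaction as drawn: `CO[C:3]([CH:6]=[CH2:2])=[CH2:9].C[N:8]=[O:7]>>CO[C:3]1=[CH:6][CH2:2][N:8](C)[O:7][CH2:9]1`. The step drawn here, read from left to right, is a hetero-Diels-Alder reaction of a diene with a heterodienophile. What are you looking at on the left? A diene, with C2 and C9 as its two methylene ends, and nitrosomethane, with its double bond between N8 and O7. And on the right? One molecule, a six-membered ring that runs C3, C6, C2, N8, O7, C9. Which end takes which atom? C2 takes N8, and C9 takes O7. What is gone? The old double bonds: C2-C6 drops to a single bond, C3-C9 drops to a single bond, and N8-O7 drops to a single bond. C6-C3 rises to a double bond, the one double bond of the ring. What sits at the reacting atoms? N8 bears a methyl group, and O7 has only its ring neighbours N8 and C9. On the inner diene carbons, C3 bears a methoxy group and C6 one hydrogen.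

The geometries come from B3LYP-D3(BJ)/def2-SVP and stay the same at both levels; all energies are electronic energies in the gas phase; by reaction energy is meant the difference between the separate, relaxed molecules of the two sides. From B3LYP-D3(BJ)/def2-SVP to B3LYP-D3(BJ)/def2-TZVP this step's reaction energy goes from -36.2 kcal/mol to -28.9 kcal/mol; the shift is +7.3 kcal/mol. Among the 648 steps counted for this class, the median shift is +6.6 kcal/mol, with eight of ten between +4.2 kcal/mol and +7.8 kcal/mol; among those counted, this step lies inside that span. With a further step of this class in hand, its reaction energy at B3LYP-D3(BJ)/def2-SVP plus 6.6 kcal/mol stands for the one at B3LYP-D3(BJ)/def2-TZVP, allowing 2.4 kcal/mol, that span's farthest reach from its median; it is the shift's spread that the margin measures: how near either level comes to the true value is another matter. Worked on this step, -36.2 kcal/mol plus 6.6 kcal/mol makes -29.6 kcal/mol; at B3LYP-D3(BJ)/def2-TZVP the calculation gives -28.9 kcal/mol; 0.7 kcal/mol apart, inside the margin.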